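Read the drawing from the reacting atoms outward: `C[C:3]#[N+:7][CH2-:1].C/[CH:8]=[CH:4]/C1OCCO1>>C[C:3]1=[N:7][CH2:1][C@H:4](C2OCCO2)[C@H:8]1C`. C3 carries a methyl group and is bonded to N7, which bears the formal positive charge. C1 is a methylene end with the formal negative charge, and it is bonded to N7. In the other molecule C8 carries a methyl group, C4 carries the dioxolane ring, and a double bond joins C8 to C4. The bonds C3-C8 and C1-C4 form. The product holds a five-membered ring with a carbon-nitrogen double bond in it.

The step drawn here, read from left to right, is a 1,3-dipolar cycloaddition of a nitrile ylide to an alkene.

What should one look for from these structures alone? The forecaster reasoned that the dipole had a high-lying filled orbital and would react readily with a neutral alkene. It thought the alkyl-type groups on the alkene would add only slight acceleration. The forecaster expected an extra cost from bending the dipole at nitrogen. The forecaster concluded that a real but low barrier would stand in the way. The forecaster reasoned that two new sigma bonds would replace two pi bonds. It expected the charge-separated dipole to give way to a neutral ring, and it expected a strongly downhill step.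

How high is the climb? Unless something else is named, an energy here is an electronic energy at ωB97M-V/def2-TZVP on geometries from B3LYP-D3(BJ)/def2-SVP in the gas phase and a barrier is counted from the separated molecules. The calculation finds a 5.6 kcal/mol barrier at ωB97M-V/def2-TZVP//B3LYP-D3(BJ)/def2-SVP in the gas phase, in electronic energy, above the separated molecules. The blind forecast of 12.0 kcal/mol for the barrier in electronic energy above the separated molecules at ωB97M-V/def2-TZVP//B3LYP-D3(BJ)/def2-SVP in the gas phase turned out 6.4 kcal/mol too high.

Does the number depend on where the count starts? The two partners also form a complex at the reactant end of the path, and that minimum is a starting point of its own. This second zero carries an 11.0 kcal/mol barrier at ωB97M-V/def2-TZVP//B3LYP-D3(BJ)/def2-SVP in the gas phase, in electronic energy, above the complex of the two partners.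

How far apart do the two zeros lie on the geometries' own level? Counted from the complex of the two partners the barrier in electronic energy at B3LYP-D3(BJ)/def2-SVP in the gas phase is 6.3 kcal/mol higher than counted from the separated molecules. The depth of the complex is no sharp number here: in a double-zeta basis close partners borrow each other's basis functions, and that lowers both the complex and the transition state by a few kcal/mol against the separated molecules.

What do other levels make of the same saddle point? With the saddle point and the minima on both sides kept as optimised at B3LYP-D3(BJ)/def2-SVP, the barrier in electronic energy above the separated molecules in the gas phase comes to 2.9 kcal/mol at B3LYP-D3(BJ)/def2-SVP, 5.2 kcal/mol at ωB97X-D/def2-SVP, 6.9 kcal/mol at ωB97X-D/def2-TZVP and 5.6 kcal/mol at ωB97M-V/def2-TZVP. In the first of two shifts, set against B3LYP-D3(BJ)/def2-SVP, ωB97X-D/def2-SVP//B3LYP-D3(BJ)/def2-SVP raises the barrier, counted from the separated molecules, by 2.3 kcal/mol; both barriers are in electronic energy in the gas phase. In the second, set against B3LYP-D3(BJ)/def2-SVP, ωB97X-D/def2-TZVP//B3LYP-D3(BJ)/def2-SVP raises the barrier, counted from the separated molecules, by 4.0 kcal/mol; both barriers are in electronic energy in the gas phase.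

Where does the step lead? The path spans a -74.3 kcal/mol reaction energy at ωB97M-V/def2-TZVP//B3LYP-D3(BJ)/def2-SVP in the gas phase, in electronic energy, between the minima at the two ends of the path. The same path has a -66.3 kcal/mol reaction energy at B3LYP-D3(BJ)/def2-SVP in the gas phase, in electronic energy, between the minima at the two ends of the path. The two sides show a -80.1 kcal/mol reaction energy at ωB97M-V/def2-TZVP//B3LYP-D3(BJ)/def2-SVP in the gas phase, in electronic energy, between the separate, relaxed molecules of the two sides. The blind forecast of -52.0 kcal/mol for the reaction energy in electronic energy between the separate, relaxed molecules of the two sides at ωB97M-V/def2-TZVP//B3LYP-D3(BJ)/def2-SVP in the gas phase turned out 28.1 kcal/mol too high.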